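Which groups sit on the reacting atoms in `C[N+:7](C)(C)[N-:6][C:5](=[O:2])[C:4]1(C=O)CC1>>C[N:7](C)C.O=C[C:4]1([N:6]=[C:5]=[O:2])CC1`?

The step drawn here, read from left to right, is a Curtius-type rearrangement of an N-acyl aminimide, the carbon group passing from the acyl carbon to nitrogen as the tertiary amine leaves.

What does the reactant hold at those atoms? N7 bears three methyl groups and a formal positive charge. Its neighbour N6 bears a formal negative charge and is bonded to C5, the carbonyl carbon, whose double bond goes to O2. C5 is bonded to C4, a carbon of a cyclopropane ring that also bears a formyl group.

What do the two products hold? One is trimethylamine, with N7 as its nitrogen and no formal charge. The other is an isocyanate, in which N6 is bonded to C4 and C5 and carries no formal charge, and C5 has two double bonds, one to N6 and one to O2.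

Which bonds change between the labelled atoms? N6-N7 breaks, and C4-C5 breaks. C4-N6 forms as a new bond. C5-N6 rises to a double bond.

Barriers are told in electronic energy, at B3LYP-D3(BJ)/def2-SVP; nothing was optimised in a solvent model: the gas-phase geometries are kept, and the energy in such a model is computed on them as they are; the zero of every barrier is the reactant at its lowest located minimum.

For this step the calculation gives a barrier of 43.0 kcal/mol in a conductor-like polarizable continuum model of acetonitrile and of 42.6 kcal/mol in the SMD (solvation model based on density) continuum model of acetonitrile: a change of -0.4 kcal/mol.

Across the 33 steps counted in this class, the shift of the barrier has -0.3 kcal/mol as its median and -0.4 kcal/mol to -0.1 kcal/mol as the span of eight in ten; this step belongs to those counted and lies at the lower edge of that span.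

For a further step that belongs to this class, take 0.3 kcal/mol off its barrier in the conductor-like model of acetonitrile to estimate the one in the SMD model of acetonitrile, plus or minus 0.2 kcal/mol (so far does the span reach from its median); the margin speaks of the shift alone and leaves open whether either model is right; with 0.2 kcal/mol of margin on 0.3 kcal/mol, eight cases of ten share the sign of the shift, while its size runs from -0.4 kcal/mol to -0.1 kcal/mol: which way is settled, how far is not.

This step's barrier by the rule is 43.0 kcal/mol less 0.3 kcal/mol, which is 42.7 kcal/mol; the barrier computed in the SMD model of acetonitrile is 42.6 kcal/mol, and that leaves 0.1 kcal/mol, inside the margin; with nothing taken off the gap would be 0.4 kcal/mol.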